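The forecaster had two drawn molecules, the product, and the list of bonds that change. It had no geometry, no energy and no charge from any calculation. The reaction as drawn is `[H]/[N:7]=[C:5]1\CC1C.N[CH:9]=O>>CC1C[CH:5]1[NH:7][C:9](N)=O`. To fix the names, partner A is `N[CH:9]=O`, which bears H9 and C9, and partner B is `[H]/[N:7]=[C:5]1\CC1C`, which bears C5 and N7. Read off the drawings, C9-H9 breaks, C5-H9 forms and N7-C9 forms, and the double bond C5-N7 drops to a single bond. C5 belongs to a three-membered carbon ring that also carries a methyl group. The four reacting atoms C5, N7, C9 and H9 form a ring of four atoms at the transition state.

From these structures the forecaster reasoned that a hydrogen passed between two carbons across so tight a ring would be costly. It thought that the orbitals would line up poorly both for the hydrogen transfer and for the new bond to nitrogen. The forecaster judged the formyl hydrogen to be neither acidic nor hydridic to any marked degree. It reasoned that the amide carbon would get little help from becoming a urea carbon until the end of the step. In the forecaster's view the imine nitrogen was only a middling nucleophile. The forecaster mistakenly argued that the small ring would stabilise the double bond a little, so that C5 would be somewhat reluctant to take the hydrogen (in fact such a ring destabilises an exocyclic double bond through extra strain, which addition relieves). It assumed that the methyl group would play no part. On the geometry, the forecaster pictured C5-H9 as roughly midway to a bond at the top of the climb. It expected N7-C9 to trail somewhat, because the forecaster thought C9 would turn electrophilic only as the hydrogen leaves. The forecaster concluded that the exothermic course and the heavy distortion would offset each other, and it guessed a central transition state.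

Now to the optimised saddle point, starting with the hydrogen in flight. The calculation places C5-H9 at 1.41 Å at the transition state, and the forecast of 1.45 Å for C5-H9 came out 0.04 Å too long, which counts as a hit. The bond that this hydrogen is leaving appears as C9-H9 at 1.35 Å. On the other side of the ring the saddle point has N7-C9 at 1.96 Å; here the forecast of 1.80 Å for N7-C9 came out 0.16 Å too short.

Lengths alone do not say how much bonding is present. For that, by bond order is meant the Wiberg bond order in the IAO basis, by charge the IAO charge, at B3LYP-D3(BJ)/def2-SVP. On this scale C5-H9 has made 39% of its change in bond order at the transition state, and N7-C9 has made 35% of its change in bond order. For the bond being given up, C9-H9 has made 51% of its change in bond order. Across the set, on average the three forming and breaking bonds stand at 42% of their change in bond order. As to where the saddle point lies along the path, the blind forecast that the transition state would be central holds: this is a central transition state.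

What remains is the height of the climb. A word on conventions: what follows is electronic energy at M06-2X/def2-TZVP on geometries from B3LYP-D3(BJ)/def2-SVP in the gas phase wherever nothing else is named, with each barrier counted from the separated molecules. The energy needed to bend each molecule into its shape at the saddle point is split unevenly, since the electronic distortion energy of partner A at B3LYP-D3(BJ)/def2-SVP in the gas phase, 27.4 kcal/mol, is larger than that of partner B, 13.7 kcal/mol. The functionals can be set side by side: with the saddle point and the minima on both sides kept as optimised at B3LYP-D3(BJ)/def2-SVP, the barrier in electronic energy above the separated molecules in the gas phase comes to 61.7 kcal/mol at B3LYP-D3(BJ)/def2-SVP, 64.8 kcal/mol at ωB97M-V/def2-TZVP and 64.7 kcal/mol at M06-2X/def2-TZVP. Regarding this height, the blind forecast of 45.0 kcal/mol for the barrier in electronic energy above the separated molecules at M06-2X/def2-TZVP//B3LYP-D3(BJ)/def2-SVP in the gas phase came out 19.7 kcal/mol too low.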